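Which bonds have to be made and broken in `[N-:8]=[N+:4]=[O:9].CC(=O)O[C:1]1=[CH:5]CCC1>>CC(=O)O[C@:1]12CCC[C@H:5]1[N:8]=[N:4][O:9]2`, and what is each molecule on its two sides?

The step drawn here, read from left to right, is a 1,3-dipolar cycloaddition of nitrous oxide to an alkene.

The two bonds to be made are O9-C1, at the carbon that bears the acetate group, and N8-C5, at the carbon that bears a hydrogen. C1-C5, a double bond in the alkene, drops to a single bond. O9-N4, a double bond in nitrous oxide, drops to a single bond. On the left stand two molecules. Nitrous oxide is an open chain of three atoms, N8, N4 and O9, drawn with a negative charge on the end atom N8 and a positive charge on the middle atom N4. The alkene is a cyclopentene: a five-membered carbon ring with its double bond between C1 and C5 and three methylene groups in the rest of the ring, with the acetate group joined to C1 through its ester oxygen. On the right stands one molecule with no formal charges and two fused five-membered rings that share C1-C5. One is the carbon ring of the alkene; the other runs through C1, O9, N4, N8 and C5, with a double bond between N4 and N8. C1 and C5 are drawn as stereocentres with a defined configuration.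

The comparison is of electronic energies in the gas phase; a reaction energy is the difference between the separate, relaxed molecules of the two sides; one set of geometries, optimised at B3LYP-D3(BJ)/def2-SVP, serves both levels.

At B3LYP/def2-SVP this step's reaction energy is -8.9 kcal/mol; at B3LYP-D3(BJ)/def2-SVP it is -15.1 kcal/mol: the reaction energy shifts by -6.2 kcal/mol.

Over 152 counted steps of this class, the same change of level shifts the reaction energy by -5.1 kcal/mol in the median, by -6.3 kcal/mol to -3.9 kcal/mol in eight of ten; among those counted, this step lies inside that span.

On a further step of the class, the reaction energy at B3LYP-D3(BJ)/def2-SVP is estimated as the one at B3LYP/def2-SVP less 5.1 kcal/mol, give or take 1.2 kcal/mol, that span's farthest reach from its median; that margin is on the change of level alone.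

Applied to this step, the rule turns -8.9 kcal/mol into -14.0 kcal/mol (less 5.1 kcal/mol), where B3LYP-D3(BJ)/def2-SVP gives -15.1 kcal/mol, a gap of 1.1 kcal/mol, inside the margin.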